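Start with the groups around the reacting atoms in `C[C:4]([O:7][C@H:8](c1cccc(F)c1)[CH:3]=[CH2:6])=[CH2:2]>>C[C:4](=[O:7])[CH2:2][CH2:6]/[CH:3]=[CH:8]/c1cccc(F)c1`. On the left, O7 links two carbons. C4 carries a methyl group and the methylene end C2. C8 carries a phenyl ring with a meta fluorine, and it also carries C3, the inner carbon of a vinyl unit that ends in C6. On the right you find a methyl ketone, and the aryl ring now stands on an alkene.

What must change? C2-C6 forms and O7-C8 breaks. C4-O7 rises to a double bond, and C8-C3 gains double-bond character. C2-C4 drops to a single bond, and C3-C6 drops to a single bond.

The step drawn here, read from left to right, is a Claisen-type [3,3]-sigmatropic rearrangement of an allyl vinyl or allyl aryl ether, sulfide or amine.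

What should the energy do? The forecaster reasoned that a carbon-oxygen double bond replaces a carbon-carbon double bond. It reasoned that a new carbon-carbon single bond would be gained for a weaker carbon-oxygen one. The forecaster thought the new alkene would gain conjugation with the aryl ring. The step should therefore run downhill.

And how high should the climb be? The forecaster reasoned that benzylic character at C8 would stabilize the charge developing as the carbon-oxygen bond lengthens. It thought the methyl on C4 would stabilize the developing carbonyl. It judged that the meta fluorine would retard this only slightly.

Now for numbers: the level is ωB97M-V/def2-TZVP//B3LYP-D3(BJ)/def2-SVP in the gas phase, the energies are given in electronic energy and a barrier is counted from the reactant at its lowest located minimum, unless something else is named. The calculation arrives at a 30.0 kcal/mol barrier at ωB97M-V/def2-TZVP//B3LYP-D3(BJ)/def2-SVP in the gas phase, in electronic energy, above the reactant at its lowest located minimum. The blind forecast of 27.0 kcal/mol for the barrier in electronic energy above the reactant at its lowest located minimum at ωB97M-V/def2-TZVP//B3LYP-D3(BJ)/def2-SVP in the gas phase came out 3.0 kcal/mol too low.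

Is that the only way to quote this saddle point? Next on the ladder stands a 28.7 kcal/mol barrier at ωB97M-V/def2-TZVP//B3LYP-D3(BJ)/def2-SVP in the gas phase, in electronic energy with zero-point energy, above the reactant at its lowest located minimum. Enthalpy brings a 28.4 kcal/mol barrier at ωB97M-V/def2-TZVP//B3LYP-D3(BJ)/def2-SVP in the gas phase, in enthalpy, above the reactant at its lowest located minimum. The harmonic treatment of free energy gives a 29.3 kcal/mol barrier at ωB97M-V/def2-TZVP//B3LYP-D3(BJ)/def2-SVP in the gas phase, in free energy (harmonic, 1 atm), above the reactant at its lowest located minimum. Treating the low modes separately gives a 29.0 kcal/mol barrier at ωB97M-V/def2-TZVP//B3LYP-D3(BJ)/def2-SVP in the gas phase, in free energy (low modes after Grimme, 1 atm), above the reactant at its lowest located minimum.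

A standard state is the fixed pressure or concentration at which every species is counted when a free energy is quoted. Switching to the molar standard state, you read a 29.3 kcal/mol barrier at ωB97M-V/def2-TZVP//B3LYP-D3(BJ)/def2-SVP in the gas phase, in free energy (harmonic, 1 M), above the reactant at its lowest located minimum and a 29.0 kcal/mol barrier at ωB97M-V/def2-TZVP//B3LYP-D3(BJ)/def2-SVP in the gas phase, in free energy (low modes after Grimme, 1 M), above the reactant at its lowest located minimum.

What happens when you keep the geometries and change the method? Level after level on the same structures (the saddle point and the minima on both sides, from B3LYP-D3(BJ)/def2-SVP), the barrier in electronic energy above the reactant at its lowest located minimum in the gas phase reads 24.2 kcal/mol at B3LYP-D3(BJ)/def2-SVP, 22.0 kcal/mol at B3LYP-D3(BJ)/def2-TZVP, 30.4 kcal/mol at M06-2X/6-311+G(d,p) and 30.0 kcal/mol at ωB97M-V/def2-TZVP. Staying with one functional, from B3LYP-D3(BJ)/def2-SVP to B3LYP-D3(BJ)/def2-TZVP//B3LYP-D3(BJ)/def2-SVP the barrier, counted from the reactant at its lowest located minimum, falls by 2.2 kcal/mol; both barriers are in electronic energy in the gas phase. With a new functional and a new basis, from B3LYP-D3(BJ)/def2-SVP to M06-2X/6-311+G(d,p)//B3LYP-D3(BJ)/def2-SVP the barrier, counted from the reactant at its lowest located minimum, rises by 6.2 kcal/mol; both barriers are in electronic energy in the gas phase.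

Where does the step lead? The product stands at a -21.9 kcal/mol reaction energy at ωB97M-V/def2-TZVP//B3LYP-D3(BJ)/def2-SVP in the gas phase, in electronic energy, between the reactant and the product, each at its lowest located minimum. The blind forecast of -21.0 kcal/mol for the reaction energy in electronic energy between the reactant and the product, each at its lowest located minimum at ωB97M-V/def2-TZVP//B3LYP-D3(BJ)/def2-SVP in the gas phase came out 0.9 kcal/mol too high, which counts as a hit. The path itself ends at a -24.5 kcal/mol reaction energy at ωB97M-V/def2-TZVP//B3LYP-D3(BJ)/def2-SVP in the gas phase, in electronic energy, between the minima at the two ends of the path. The geometry's own method gives a -25.6 kcal/mol reaction energy at B3LYP-D3(BJ)/def2-SVP in the gas phase, in electronic energy, between the minima at the two ends of the path.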